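Begin with what the drawing allows: `c1cc(ccc1C)S(c1nc(OC)[c:1]c(OC[CH:3]=[CH2:2])c1)(=O)=O>>c1cc(C)ccc1S(=O)(c1nc(OC)[c:1]2c(OC[C@@H:3]2[CH2:2])c1)=O`. C1 is a ring carbon with an unpaired electron and no hydrogen. One of its ring neighbours bears the methoxy group. The other bears the allyloxy oxygen, and through that oxygen and one methylene the chain reaches C3, the inner alkene carbon. C2 is the terminal methylene of that alkene. Further round the ring stand the ring nitrogen and, beside it, a sulfonyl group carrying a methylated benzene ring. Which bonds have to change? C3-C1 forms, and C2-C3 falls to a single bond. In the product the unpaired electron sits on C2. As drawn, the step is an attack of an aryl radical on an allyl group that makes a five-membered ring.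

The drawing leaves two things open. How near does C3 come to C1 at the saddle, and has the alkene bond changed there at all? The alkene offers a yardstick, C2-C3 at 1.32 Å at the start of the path. Against that yardstick stands C2-C3 at 1.34 Å at the saddle, and the forming bond shows C3-C1 of length 2.32 Å in the transition structure. What do the same two atom pairs look like once the ring is closed? Here the ring bond has C3-C1 at 1.52 Å at the product end, beside C2-C3 at 1.48 Å at the path's product end.

Geometry says nothing about cost, and energies need a stated basis. The measure is gas-phase electronic energy, from the path's first minimum. OrbMol v2 (a neural network potential) yielded both energies and geometries. How high is the climb? It comes out as a barrier of 2.1 kcal/mol. And what is the balance of the whole step? The computation yields a -34.6 kcal/mol reaction energy, between the path's two minima. The barrier comes from a single starting conformer. The potential stands in for ωB97M-V with def2-TZVPD.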